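I start with what is drawn. One partner is `O[CH:3]=[O:6]`. C3 carries a hydroxyl group and a hydrogen, and it is double-bonded to O6. The other partner is `O=[C:1]1NC[C:9]1=O`, a ring of four atoms. C1 bears a carbonyl oxygen and sits next to the ring nitrogen. C9 bears a carbonyl oxygen too and sits next to the methylene group. C1 and C9 are joined directly.

Now the product, `O=[C:1]1NC[C:9](=O)[O:6][CH:3]1O`. It is a ring of six atoms. C3 and O6 stand between C1 and C9. I list the changes. C3-C1 forms. C9-O6 forms. C9-C1 breaks. C3-O6 drops to a single bond. The reacting atoms at the transition state make a ring of four atoms: C1, C3, O6, C9.

What would one expect from the structures alone? The forecaster reasoned that C9 would be the more electrophilic of the two ring carbonyl carbons, since the nitrogen next to C1 should deactivate C1. It expected O6 to lean in on C9 as the opening move. The forecaster thought that C9-C1 would give way only once the new carbon-oxygen bond was made. It pictured a second stage in which the remaining events would follow. The forecaster argued that pushing a neutral carbonyl group into a sigma bond should be very costly, with poor overlap and charge separation expected at the saddle point. It guessed that the opening of the small ring would ease that cost only somewhat. The forecaster judged that the saddle point would sit midway between the two ends.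

Now I walk the path. I fix the conventions before any number. For the energies, energies are given in electronic energy at B3LYP-D3(BJ)/def2-SVP in the gas phase, unless something else is named, and a barrier is counted from the complex of the two partners. For the bonds, by bond order is meant the Wiberg bond order in the IAO basis, by charge the IAO charge.

I stop on the way up and look at the three distances around C1 and C9. 26% into the stretch of the path in which the bonds change, the electronic energy at B3LYP-D3(BJ)/def2-SVP in the gas phase stands at 36.7 kcal/mol above the complex of the two partners; C3-C1 is 2.46 Å long (bond order 0.03), C9-O6 is 1.98 Å long (0.18), C9-C1 is 1.87 Å long (0.62).

Where is the top? The transition state comes at 48% of the stretch of the path in which the bonds change. On its character, the blind forecast that the transition state would be central holds: judged by how far the bond changes have come, the transition state is central.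

How high is it? At the top the calculation finds a barrier in electronic energy above the complex of the two partners at B3LYP-D3(BJ)/def2-SVP in the gas phase that comes to 55.5 kcal/mol. The second level, on the same geometry, yields a barrier in electronic energy above the complex of the two partners at ωB97M-V/def2-TZVP//B3LYP-D3(BJ)/def2-SVP in the gas phase that comes to 56.2 kcal/mol. Against that height, the blind forecast of 58.0 kcal/mol for the barrier in electronic energy above the complex of the two partners at B3LYP-D3(BJ)/def2-SVP in the gas phase was 2.5 kcal/mol too high.

Next I ask where each bond passes its midpoint. C9-C1 is half changed at 43% of the stretch of the path in which the bonds change. C9-O6 is half changed at 50% of that stretch. C3-C1 is half changed at 61% of that stretch. One comparison at the saddle point is settled: at the transition state, C9-C1 is further along than C3-C1.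

Now the sequence at C9. The blind forecast that C9-O6 would change before C9-C1 along the path has the numbers leaning against it: they put C9-C1 ahead, though not by enough on every measure for a firm call.

And the number of stages? The forecast that the path would run in two stages does not hold: along the path the bonds change in one stage.

I finish at the product end and check that the six-membered ring stands there. 99% into the stretch of the path in which the bonds change, the electronic energy at B3LYP-D3(BJ)/def2-SVP in the gas phase stands at 7.2 kcal/mol above the complex of the two partners; C3-C1 is 1.65 Å long (bond order 0.85), C9-O6 is 1.37 Å long (0.99), C9-C1 is 2.45 Å long (0.01).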